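`CC(C)/[CH:6]=[N+:5](/C)[CH2-:7].CC[C:2]#[CH:3]`

On N5 of `CC(C)/[CH:6]=[N+:5](/C)[CH2-:7]` sits a methyl group, and N5 stands between two carbons. C6, joined to N5 by a double bond, carries an isopropyl group and one hydrogen. C7 is a bare methylene end with two hydrogens and no further carbon. The structure has a formal positive charge on N5 and a formal negative charge on C7. The second molecule, `CC[C:2]#[CH:3]`, is an alkyne: C2 and C3 share the triple bond, C2 carries an ethyl group, and C3 carries one hydrogen.

Which end of one molecule can meet which end of the other? Each molecule offers a substituted carbon and an unsubstituted carbon, and that leaves two pairings. In the path substituted carbon at substituted carbon, C6-C2 forms and C7-C3 forms: `CC(C)/[CH:6]=[N+:5](/C)[CH2-:7].CC[C:2]#[CH:3]>>CC[C:2]1=[CH:3][CH2:7][N:5](C)[C@H:6]1C(C)C`. In the path substituted carbon at unsubstituted carbon, C6-C3 forms and C7-C2 forms: `CC(C)/[CH:6]=[N+:5](/C)[CH2-:7].CC[C:2]#[CH:3]>>CC[C:2]1=[CH:3][C@H:6](C(C)C)[N:5](C)[CH2:7]1`. On both paths C6-N5 drops to a single bond, and a ring of five atoms closes, with C2 and C3 joined by a double bond.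

What differs between the two rings? In `CC[C:2]1=[CH:3][CH2:7][N:5](C)[C@H:6]1C(C)C` the isopropyl-bearing C6 is bonded directly to the ethyl-bearing C2. In `CC[C:2]1=[CH:3][C@H:6](C(C)C)[N:5](C)[CH2:7]1` C6 is bonded to C3 and C2 is bonded to C7, and the two carbons with groups on them share no bond.

What should that difference do to the two barriers? The forecaster expected a weak electronic preference between alkyl-substituted partners like these. Joining C6 to C2 should bring the two groups head to head and raise the transition state. The path substituted carbon at unsubstituted carbon should place the two groups apart. The forecaster reasoned that this placement would outweigh the electronic preference. The forecaster expected that the path placing the groups apart would have the lower barrier. It also guessed a size for the gap.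

What follows is electronic energy at ωB97M-V/def2-TZVP on geometries from B3LYP-D3(BJ)/def2-SVP in the gas phase, with each barrier counted from the separated molecules, wherever nothing else is named. On the two barriers, the blind forecast that the substituted carbon at unsubstituted carbon path would have the lower barrier holds: the barrier in electronic energy above the separated molecules at ωB97M-V/def2-TZVP//B3LYP-D3(BJ)/def2-SVP in the gas phase on the substituted carbon at unsubstituted carbon path, 1.5 kcal/mol, is lower than that on the substituted carbon at substituted carbon path, 2.9 kcal/mol. The blind forecast of 1.5 kcal/mol for the gap by which the substituted carbon at unsubstituted carbon path would lie below the other, both barriers taken in electronic energy above the separated molecules at ωB97M-V/def2-TZVP//B3LYP-D3(BJ)/def2-SVP in the gas phase, came out 0.1 kcal/mol too large, which counts as a hit.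

How do the two paths stand when set side by side? Here the barrier in electronic energy above the separated molecules at ωB97M-V/def2-TZVP//B3LYP-D3(BJ)/def2-SVP in the gas phase of the substituted carbon at substituted carbon path lies 1.4 kcal/mol above that of the substituted carbon at unsubstituted carbon path. The substituted carbon at unsubstituted carbon path is favoured over the substituted carbon at substituted carbon path, of the paths computed.

And the two rings once they have closed? The reaction energy in electronic energy between the separate, relaxed molecules of the two sides at ωB97M-V/def2-TZVP//B3LYP-D3(BJ)/def2-SVP in the gas phase on the substituted carbon at unsubstituted carbon path, -86.8 kcal/mol, and that on the substituted carbon at substituted carbon path, -86.4 kcal/mol, are about the same.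

What do the two transition states look like? At each one the reacting atoms form a ring of five atoms. Charges are IAO charges and bond orders are Wiberg bond orders in the IAO basis, at B3LYP-D3(BJ)/def2-SVP. The transition state is early in both paths.

How far have the new bonds come? Take the pair C6-C2 and C7-C3. C6-C2 has made 19% of its change in bond order at the transition state of the substituted carbon at substituted carbon path, and C7-C3 has made 21% of its change in bond order. C7-C3 and C6-C2 are about equally far along at the transition state of the substituted carbon at substituted carbon path.

Now the pair C6-C3 and C7-C2. C6-C3 has made 19% of its change in bond order at the transition state of the substituted carbon at unsubstituted carbon path, and C7-C2 has made 19% of its change in bond order. C7-C2 and C6-C3 are about equally far along at the transition state of the substituted carbon at unsubstituted carbon path.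

Where does the charge sit at these two saddle points? Start from the carbon with the isopropyl group: the charge on C6 at the transition state of the substituted carbon at unsubstituted carbon path, -0.13 e, and that at the transition state of the substituted carbon at substituted carbon path, -0.15 e, are about the same. The methylene end shows -0.33 e on C7 at the transition state of the substituted carbon at unsubstituted carbon path, beside -0.31 e on C7 at the transition state of the substituted carbon at substituted carbon path. At the alkyne, the terminal carbon and the ethyl-bearing carbon carry -0.29 e on C3 at the transition state of the substituted carbon at unsubstituted carbon path and -0.06 e on C2. Their counterparts carry -0.27 e on C3 at the transition state of the substituted carbon at substituted carbon path and -0.08 e on C2.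

And the barriers from the calculation that supplied the geometries? The barrier in electronic energy above the separated molecules at B3LYP-D3(BJ)/def2-SVP in the gas phase on the substituted carbon at unsubstituted carbon path, -1.0 kcal/mol, and that on the substituted carbon at substituted carbon path, -0.1 kcal/mol, are about the same.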